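`CCOC(=O)[C@@:9]1([O:4][C:5](SC)=[S:6])CC[CH2:3]1`

C9, a carbon of a four-membered ring, bears two groups: an ethyl ester group and the oxygen O4. O4 is bonded to C5, which carries a methylthio group and a double bond to the sulfur S6. C3, the ring neighbour of C9, bears H3. The reaction as drawn is `CCOC(=O)[C@@:9]1([O:4][C:5](SC)=[S:6])CC[CH2:3]1>>CCOC(=O)[C:9]1=[CH:3]CC1.CS[C:5](=[O:4])[SH:6]`.

As drawn, from left to right, this step is a Chugaev elimination.

In the drawing, H3-S6 forms while H3-C3 and C9-O4 break; C3-C9 rises to a double bond, O4-C5 rises to a double bond, and C5-S6 drops to a single bond. At the transition state the reacting atoms form a ring of six atoms, s-cis in the sense that the non-reacting carbonyl group on C9 has its oxygen on the same side of its bond to C9 as the forming double bond C3-C9.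

The forecaster reasoned that the fully substituted C9 would let its carbon-oxygen bond loosen readily and would bring the barrier down. Making the double bond inside the four-membered ring should add to the cost, and the eclipsing needed to line up H3 with the departing oxygen should add to it as well. Conjugation of the ester group with the new double bond should give part of that back. The forecaster judged the barrier from the balance of these effects. It reasoned that all three bond changes belonged to one cyclic electron flow, so the path should run in a single stage with no intermediate. The forecaster expected H3 to lose its bond to C3 and gain its bond to S6 essentially simultaneously at the saddle point. The transition state should sit centrally between reactant and product.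

The setting, unless another is named: electronic energy, B3LYP-D3(BJ)/def2-SVP, the gas phase, with a barrier measured from the minimum at the reactant end of the path. By bond order is meant the Wiberg bond order in the IAO basis, by charge the IAO charge.

Look at H3, S6 and O4: the point at 4% of the stretch of the path in which the bonds change has an electronic energy at B3LYP-D3(BJ)/def2-SVP in the gas phase of 19.6 kcal/mol above the minimum at the reactant end of the path, with 2.31 Å for H3-S6 (bond order 0.03), 1.09 Å for H3-C3 (0.91), 1.56 Å for C9-O4 (0.80).

Where does the transition state lie? The transition state comes at 60% of the stretch of the path in which the bonds change. Attention returns to H3 and its two partners, and to O4: the point at 60% of the stretch of the path in which the bonds change has an electronic energy at B3LYP-D3(BJ)/def2-SVP in the gas phase of 38.0 kcal/mol above the minimum at the reactant end of the path, with 1.84 Å for H3-S6 (bond order 0.29), 1.22 Å for H3-C3 (0.62), 2.15 Å for C9-O4 (0.24). At 60% of that stretch the path is not yet at its end: the energy there lies 26.3 kcal/mol above the minimum at the product end of the path. The calculation records a reaction energy that comes to 11.7 kcal/mol in electronic energy between the minima at the two ends of the path at B3LYP-D3(BJ)/def2-SVP in the gas phase.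

How high is the barrier? A barrier that comes to 46.7 kcal/mol in electronic energy above the minimum at the reactant end of the path at ωB97M-V/def2-TZVP//B3LYP-D3(BJ)/def2-SVP in the gas phase stands beside a barrier that comes to 38.0 kcal/mol in electronic energy above the minimum at the reactant end of the path at B3LYP-D3(BJ)/def2-SVP in the gas phase. The blind forecast of 37.0 kcal/mol for the barrier in electronic energy above the minimum at the reactant end of the path at B3LYP-D3(BJ)/def2-SVP in the gas phase came out 1.0 kcal/mol too low, which counts as a hit.

Do the bonds change together or one after the other? Along the path C9-O4 changes before H3-S6. Taken bond by bond, C9-O4 reaches half of its change at 42% of the stretch of the path in which the bonds change; H3-C3 reaches half of its change at 68% of that stretch; H3-S6 reaches half of its change at 69% of that stretch. For the pair of bonds at H3, the blind forecast that the two bonds would change together along the path is left without a verdict here.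

On the place of the saddle point, the blind forecast that the transition state would be central holds: the three forming and breaking bonds have made 46% of their change in bond order at the transition state, on average: by that measure (under 40% early, over 60% late) it is central; where it lies on the way, in per cent of the stretch, is another measure. The blind forecast that the path would run in one stage holds: the path has a single stage.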